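In `C[CH:2]=[N+:4]=[N-:8].CN(C)[C:9]#[C:7]C>>CN(C)[C:9]1=[C:7](C)[N:8]=[N:4][C@@H:2]1C`, C2 of the diazo partner carries a methyl group and one hydrogen and is double-bonded to N4, the central nitrogen, while N8 is the terminal nitrogen and bears no other group. In the alkyne partner, C9 carries the dimethylamino group through its nitrogen and C7 carries a methyl group, with a triple bond between C9 and C7. As drawn, from left to right, this step is a 1,3-dipolar cycloaddition of a diazo compound to an alkyne. Two bonds form: C2-C9 joins the carbon that bears the methyl group of the diazo partner to the carbon that bears the dimethylamino group, and N8-C7 joins the terminal nitrogen to the carbon that bears the remaining methyl group. The product therefore holds a ring of five atoms, C2, N4, N8, C7 and C9, in which C2-N4 drops to a single bond and C9-C7 is drawn as a double bond.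

The saddle point and the minima on both sides were optimised at B3LYP-D3(BJ)/def2-SVP in gas phase, and every other level here is a single point on those geometries. How high is the barrier at the level of the geometry? What does each of the other levels give for this saddle point, and how far does each value lie from the first? What follows is electronic energy at B3LYP-D3(BJ)/def2-SVP in the gas phase, with each barrier counted from the complex of the two partners, wherever nothing else is named. The step has a 22.5 kcal/mol barrier at B3LYP-D3(BJ)/def2-SVP in the gas phase, in electronic energy, above the complex of the two partners. The first single point yields a 23.5 kcal/mol barrier at B3LYP-D3(BJ)/def2-TZVP//B3LYP-D3(BJ)/def2-SVP in the gas phase, in electronic energy, above the complex of the two partners. The second, with another functional and another basis set, yields a 25.5 kcal/mol barrier at ωB97X-D/6-311+G(d,p)//B3LYP-D3(BJ)/def2-SVP in the gas phase, in electronic energy, above the complex of the two partners. The third keeps that functional, changes the basis set and yields a 26.7 kcal/mol barrier at ωB97X-D/def2-TZVP//B3LYP-D3(BJ)/def2-SVP in the gas phase, in electronic energy, above the complex of the two partners.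

What separates the two ends of the path, the minimum with the partners apart from their new bonds and the minimum with the ring closed? The step comes to a -53.7 kcal/mol reaction energy at B3LYP-D3(BJ)/def2-SVP in the gas phase, in electronic energy, between the minima at the two ends of the path. The first single point on these minima brings a -50.2 kcal/mol reaction energy at B3LYP-D3(BJ)/def2-TZVP//B3LYP-D3(BJ)/def2-SVP in the gas phase, in electronic energy, between the minima at the two ends of the path. The second brings a -58.3 kcal/mol reaction energy at ωB97X-D/6-311+G(d,p)//B3LYP-D3(BJ)/def2-SVP in the gas phase, in electronic energy, between the minima at the two ends of the path. The third brings a -56.6 kcal/mol reaction energy at ωB97X-D/def2-TZVP//B3LYP-D3(BJ)/def2-SVP in the gas phase, in electronic energy, between the minima at the two ends of the path.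

Each barrier can now be set against the level of the geometry, with the levels taken in the same order. With B3LYP-D3(BJ)/def2-SVP as the reference, B3LYP-D3(BJ)/def2-TZVP//B3LYP-D3(BJ)/def2-SVP moves the barrier, counted from the complex of the two partners, by no more than 1.0 kcal/mol, in electronic energy in the gas phase: the two values count as about the same. Next comes the second functional with its first basis set. With B3LYP-D3(BJ)/def2-SVP as the reference, ωB97X-D/6-311+G(d,p)//B3LYP-D3(BJ)/def2-SVP gives a barrier, counted from the complex of the two partners, that is 3.0 kcal/mol higher, in electronic energy in the gas phase. The last level has that functional with its other basis set. With B3LYP-D3(BJ)/def2-SVP as the reference, ωB97X-D/def2-TZVP//B3LYP-D3(BJ)/def2-SVP gives a barrier, counted from the complex of the two partners, that is 4.2 kcal/mol higher, in electronic energy in the gas phase.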